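`C[C@@H]1[C@@H](C)[C@H:1]2[CH:8]=[CH:9][C@@H:6]1[C:4](=O)[O:3]2>>O=[C:4]=[O:3].C[C@@H]1[C@@H](C)[CH:1]=[CH:8][CH:9]=[CH:6]1`

`COB(OC)[C@@H]1[C@@H](C)[C@H:6]2[C:4](=O)[O:3][C@@H:1]1[CH:8]=[CH:9]2>>O=[C:4]=[O:3].COB(OC)[C@@H]1[C@@H](C)[CH:6]=[CH:9][CH:8]=[CH:1]1`

Each of the two reactions drawn here, read from left to right, is a retro-Diels-Alder loss of carbon dioxide from the bicyclic adduct of a 2-pyrone and an alkene.

Same in both: the skeleton and the bonds that go. The methyl member and the dimethoxyboryl member are each a bicyclic lactone, with three two-atom bridges strung between two bridgehead carbons. The bridgeheads are C1 and C6. C1 carries the ring oxygen O3, and C6 carries the carbonyl carbon C4; O3 and C4 are bonded to each other and make up one bridge. The alkene carbons C8 and C9 make up the second, C8 on C1 and C9 on C6. The third bridge is two saturated, unlabelled ring carbons, each with one hydrogen and one substituent.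

Two bonds break: C6-C4 and C1-O3. No bond forms between atoms that were apart. O3-C4 rises to a double bond. C9-C8 drops to a single bond, while C6-C9 and C8-C1 each rise to a double bond.

Now the one change. The saturated carbon bonded to C6 carries a methyl group in both members. The saturated carbon bonded to C1 carries a second methyl group in the methyl member and the dimethoxyboryl group, attached through boron, in the dimethoxyboryl member. That group therefore stands next to a reacting atom, C1, on a carbon that keeps all its own bonds.

Products: carbon dioxide, made of C4, O3 and the carbonyl oxygen, and a cyclohexadiene whose ring holds C1, C8, C9, C6 and the two saturated carbons, substituents still in place.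

Either member's barrier starts from the reactant at its lowest located minimum; the energies in both media rest on the geometries optimised in the gas phase; the kind of energy and the level stay the same throughout: electronic energy, at B3LYP-D3(BJ)/def2-SVP; two barriers that lie 1.0 kcal/mol or less apart count as too close to call.

For the methyl member the barrier in the gas phase is 31.8 kcal/mol, for the dimethoxyboryl member it is 30.1 kcal/mol; between the two lies a gap of 1.7 kcal/mol, the dimethoxyboryl member being the lower.

In a conductor-like polarizable continuum model of acetonitrile one finds a barrier of 29.5 kcal/mol for the methyl member and of 27.1 kcal/mol for the dimethoxyboryl member, a gap of 2.4 kcal/mol with the dimethoxyboryl member as the lower.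

The barriers move by -2.3 kcal/mol for the methyl member and by -3.0 kcal/mol for the dimethoxyboryl member between the gas phase and the conductor-like model of acetonitrile; with its sign, as the dimethoxyboryl member's barrier less the methyl member's, the gap reads -1.7 kcal/mol and then -2.4 kcal/mol: a move of 0.7 kcal/mol.

For the 115 pairs counted in this class, which 117 reactions make up, by size, the median move is 2.1 kcal/mol for a barrier and 0.3 kcal/mol for a gap, and eight gaps of ten move by 0.5 kcal/mol or less; of the 26 pairs whose gap is called in the gas phase, the order in the conductor-like model of acetonitrile is the same in 23, the reverse in none and too close to call in 3; this pair is among those counted.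

When a further pair of the class is taken up, the gap in the conductor-like model of acetonitrile is usually found within 0.5 kcal/mol of the gap in the gas phase; the barriers themselves move at least twice as far: 2.1 kcal/mol in the median against 0.3 kcal/mol; these numbers leave aside how near the continuum model comes to the truth.

For this pair the gap's move is 0.7 kcal/mol: beyond the 0.5 kcal/mol that covers eight cases of ten; the dimethoxyboryl member has the lower barrier in the gas phase and in the conductor-like model of acetonitrile alike: the order holds.

How often such an estimate holds was counted on some computed cases of the class; for further cases it may hold less often.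

Outside that comparison, on the same geometries, the more reliable ωB97M-V/def2-TZVP gives gas-phase barriers of 38.5 kcal/mol for the methyl member and 37.4 kcal/mol for the dimethoxyboryl member.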